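Bonds to make and break, read from `CC(C)/[CH:4]=[S+:8]/[O-:9].FC(F)(F)C(F)(F)[CH:1]=[CH2:3]>>CC(C)[C@H:4]1[S:8][O:9][C@@H:1](C(F)(F)C(F)(F)F)[CH2:3]1`: C4-C3 and O9-C1 form, C4-S8 drops to a single bond, and C3-C1 drops to a single bond. The step drawn here, read from left to right, is a 1,3-dipolar cycloaddition of a sulfine (a thiocarbonyl oxide) to an alkene. This sulfine has two forms, and this step starts from the one with the larger group on carbon across from the oxygen; its barrier and reaction energy count from that form alone. The sulfine is `CC(C)/[CH:4]=[S+:8]/[O-:9]`. Its three reacting atoms are C4, S8 and O9 in a chain. C4 carries one hydrogen and an isopropyl group, that is, a carbon with one hydrogen and two methyl groups, and it is double-bonded to S8. S8 bears the formal positive charge, and O9, singly bonded to S8, bears the formal negative charge. The alkene is `FC(F)(F)C(F)(F)[CH:1]=[CH2:3]`. Its two reacting atoms are C1 and C3, joined by the double bond. C3 is the methylene end with two hydrogens. C1 carries one hydrogen and the pentafluoroethyl group, whose five fluorines stand two on the carbon joined to C1 and three on the terminal carbon. The pairing as drawn puts the oxygen end of the sulfine on C1 and its carbon end on the methylene end C3. The product is `CC(C)[C@H:4]1[S:8][O:9][C@@H:1](C(F)(F)C(F)(F)F)[CH2:3]1`, with no formal charges. Its ring runs C4, S8, O9, C1, C3 and back to C4. C4 and C1 are stereocentres as drawn. At the saddle point the reacting atoms form a ring of five atoms, and the transition state is endo. Every structure stays as optimised in the gas phase; a solvent model changes the energy alone; the barriers told here are electronic energies, all at B3LYP-D3(BJ)/def2-SVP; the zero of every barrier is the separated molecules. For this step a barrier of 8.3 kcal/mol in the gas phase stands beside one of 9.2 kcal/mol in a conductor-like polarizable continuum model of toluene; the shift with the change of medium is +0.9 kcal/mol. Looking at all 492 counted steps of this class, the shifts centre on a median of +1.3 kcal/mol, with eight of ten inside +0.7 kcal/mol to +1.9 kcal/mol; this step is one of the counted; it lies within that span. For a further step that belongs to this class, the class's rule gives that step's barrier in the conductor-like model of toluene as the one in the gas phase plus 1.3 kcal/mol; the margin that goes with the estimate is 0.6 kcal/mol, the farthest that the span runs from its median; that margin is on the change of medium alone. For the step at hand, 8.3 kcal/mol plus 1.3 kcal/mol gives 9.6 kcal/mol; the calculation in the conductor-like model of toluene gives 9.2 kcal/mol, a distance of 0.4 kcal/mol, inside the margin; with nothing added the gap would be 0.9 kcal/mol. A basis as small as def2-SVP describes oxidised sulfur poorly. This step's gas-phase barrier is better taken from ωB97M-V/def2-TZVP, which on the same geometries gives 20.7 kcal/mol.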